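The methoxymethyl member: `Fc1ccc([N:2]=[N+:9]=[N-:6])cc1.COC[C:3]#[CH:4]>>COC[c:3]1[n:2](-c2ccc(F)cc2)[n:9][n:6][cH:4]1`. The methoxy member: `Fc1ccc([N:2]=[N+:9]=[N-:6])cc1.CO[C:3]#[CH:4]>>CO[c:3]1[n:2](-c2ccc(F)cc2)[n:9][n:6][cH:4]1`. As drawn, from left to right, either reaction is a 1,3-dipolar cycloaddition of an azide to an alkyne.

One group separates the two structures: the substituent on C3. The methoxymethyl member carries a methoxymethyl group there, with C3 bonded to a methylene carbon and that carbon bonded to the oxygen; the methoxy member carries a methoxy group, with its oxygen bonded directly to C3. In both members C3 is the inner carbon of a terminal alkyne, triple-bonded to C4, which bears the hydrogen. The other molecule is the same in both reactions: an azide with the nitrogen chain N2, N9, N6, attached through N2 to a benzene ring that has a fluorine atom para to the azide. As drawn, N9 has a formal positive charge and N6 a formal negative charge. Two bonds form in each reaction, N2-C3 and N6-C4, and no bond is drawn as breaking. The changed group therefore stands on an atom that gains a bond, and C4, the other alkyne carbon, stands next to that atom. Each product is a triazole, a ring of five atoms running N2, N9, N6, C4, C3, with C3-C4 now a ring bond. N2 keeps the fluorophenyl ring and C3 keeps the changed group, which places these two substituents on neighbouring ring atoms, while C4 keeps its hydrogen.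

For either member a barrier is the height above the separated molecules; the barriers are told at B3LYP-D3(BJ)/def2-SVP, in the gas phase, all of them; both kinds of energy are asked on one set of geometries, optimised at B3LYP-D3(BJ)/def2-SVP, with the harmonic frequencies from there; a gap is called only where it is larger than 1.0 kcal/mol; to get the zero-point-corrected energy, the harmonic vibrations' zero-point energy is added to the electronic energy. The methoxymethyl member comes to a barrier of 10.1 kcal/mol in electronic energy, the methoxy member to one of 12.5 kcal/mol, a gap of 2.4 kcal/mol with the methoxymethyl member as the lower. In the zero-point-corrected energy, the methoxymethyl member has a barrier of 11.0 kcal/mol and the methoxy member one of 13.1 kcal/mol, a gap of 2.1 kcal/mol with the methoxymethyl member as the lower. Between electronic energy and the zero-point-corrected energy the two barriers move by +0.9 kcal/mol (the methoxymethyl member) and +0.6 kcal/mol (the methoxy member); the gap, the methoxy member's barrier less the methoxymethyl member's, goes from +2.4 kcal/mol to +2.1 kcal/mol: a move of 0.3 kcal/mol. Among 420 counted pairs that 327 reactions of the class form, a gap moves by 0.1 kcal/mol in the median where a barrier moves by 0.7 kcal/mol (sizes alone), and by 0.2 kcal/mol or less in eight pairs of ten; the order that is called in electronic energy, in 226 pairs, stands in the zero-point-corrected energy in 208, is turned round in none and is too close to call in 18; this pair is one of those counted. Should a further pair of this class come up, the gap in electronic energy carries over to the zero-point-corrected energy as it is, within 0.2 kcal/mol in eight cases of ten; a single barrier is another matter: its median move, 0.7 kcal/mol, is at least twice the gap's, 0.1 kcal/mol; these numbers are on the change of the kind of energy alone, not on how true the harmonic treatment is. This pair's own move of the gap, 0.3 kcal/mol, lies beyond the 0.2 kcal/mol of eight in ten; the methoxymethyl member has the lower barrier in electronic energy and in the zero-point-corrected energy alike: the order holds.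

How often such an estimate holds was counted on some computed cases of the class; for further cases it may hold less often.

With the geometries unchanged, a better level, ωB97M-V/def2-TZVP, gives electronic barriers of 17.4 kcal/mol for the methoxymethyl member and 18.2 kcal/mol for the methoxy member. By those values the two barriers are too close to rank. With zero-point energy, by the same corrections as above, they become 18.3 kcal/mol for the methoxymethyl member and 18.8 kcal/mol for the methoxy member, so there the two barriers are too close to rank.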